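`O=C(C(F)(F)F)[C@H:3]1[CH:2]=[CH:8][CH2:6]1`

Which groups sit at the atoms of this reaction? C3 carries one hydrogen and a carbonyl carbon, and that carbonyl carbon bears an oxygen and the trifluoromethyl group. C2 and C8 each carry one hydrogen, and C6 is a methylene carbon with two. The reaction as drawn is `O=C(C(F)(F)F)[C@H:3]1[CH:2]=[CH:8][CH2:6]1>>O=C(C(F)(F)F)/[CH:3]=[CH:2]/[CH:8]=[CH2:6]`.

As drawn, from left to right, this step is an electrocyclic ring opening of a cyclobutene.

What is the reactant? It is `O=C([C@H:3]1[CH:2]=[CH:8][CH2:6]1)C(F)(F)F`, a ketone with a four-membered carbon ring on one side of its carbonyl group and the trifluoromethyl group on the other. The ring is made up of C3, C2, C8 and C6. C2 and C8 share its one double bond, C3 is drawn as a stereocentre, and C3-C6 is the single bond between the two saturated ring carbons.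

Which bonds change? The single bond C3-C6 breaks, and the ring is lost with it. C2-C8 drops to a single bond. C3-C2 rises to a double bond, and C8-C6 rises to a double bond. The carbonyl group and the trifluoromethyl group appear unchanged on both sides of the arrow.

What is new in the product? It is `[CH2:6]=[CH:8]/[CH:2]=[CH:3]/C(=O)C(F)(F)F`, an open chain in which the new double bonds C3-C2 and C8-C6 are joined through C2-C8. C3 now bears the carbonyl carbon on a double bond drawn trans, and C6 is a methylene end. The stereocentre at C3 is gone.

What shape does the transition state have? Its carbonyl group is s-cis to the forming C3-C2 double bond.

B3LYP-D3(BJ)/def2-SVP, gas phase, for energies, geometries and harmonic frequencies alike; in this class one molecule passes through the saddle point, and both barriers count from the reactant at its lowest located minimum.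

Zero-point energy is what a molecule's vibrations keep at absolute zero; a barrier takes in its change from starting point to saddle point.

This reaction's barrier: 30.2 kcal/mol in electronic energy, 28.5 kcal/mol with zero-point energy; the correction is -1.7 kcal/mol.

208 reactions of the class are counted: their median correction is -1.8 kcal/mol, and four of five run from -2.1 kcal/mol to -1.6 kcal/mol.

For a further reaction of the class: its electronic barrier less 1.8 kcal/mol, margin 0.3 kcal/mol: enough in at least four of five counted reactions.

What the median correction gives here, 28.4 kcal/mol, misses the computed 28.5 kcal/mol by 0.1 kcal/mol: inside the margin.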